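In the pyridine `Fc1ccccc1-c1cccc[n:5]1`, the reacting nitrogen N5 has two ring carbons as neighbours and carries no hydrogen: one neighbouring carbon bears a hydrogen, and the other bears a benzene ring that has a fluorine on the carbon next to the link between the two rings. In the dioxirane `[CH2:4]1[O:9][O:3]1`, a three-membered ring joins C4, O9 and O3; C4 is a methylene carbon with two hydrogens and is bonded to both oxygens, which are also bonded to each other and carry no other group. The reaction as drawn is `Fc1ccccc1-c1cccc[n:5]1.[CH2:4]1[O:9][O:3]1>>Fc1ccccc1-c1cccc[n+:5]1[O-:9].[CH2:4]=[O:3]`. As drawn, from left to right, this step is an oxidation of a pyridine at nitrogen to its N-oxide by a dioxirane. The atom that changes partners is O9, which holds two ring bonds at the start, one to O3 and one to C4. N5-O9 forms, joining the pyridine nitrogen to that oxygen. O9-O3 breaks and O9-C4 breaks, so the three-membered ring opens and O9 ends with a single bond, to N5. O3-C4 rises to a double bond. New in the oxidised pyridine is the N5-O9 bond, with a formal positive charge on N5 and a formal negative charge on O9; new in formaldehyde is the double bond between C4 and O3. Counted from the separated molecules: electronic energies, gas phase, geometries from B3LYP-D3(BJ)/def2-SVP throughout. This step's barrier reads 9.2 kcal/mol at B3LYP-D3(BJ)/def2-SVP and 9.6 kcal/mol at B3LYP-D3(BJ)/def2-TZVP, a move by +0.4 kcal/mol. The moves of 33 steps computed alike in its class have the median +0.9 kcal/mol; between +0.2 kcal/mol and +2.2 kcal/mol fall eight of ten moves: this step lies inside that span. Here the allowance outweighs the class's median move, +0.9 kcal/mol; the class's median added to the barrier at B3LYP-D3(BJ)/def2-SVP estimates the barrier at B3LYP-D3(BJ)/def2-TZVP for a next step computed alike, 1.3 kcal/mol being the allowance: among the steps counted the allowance covered eight of ten or more. With nothing added this step's barriers at B3LYP-D3(BJ)/def2-SVP and at B3LYP-D3(BJ)/def2-TZVP lie 0.4 kcal/mol apart; the class's median added gives a sum of 10.1 kcal/mol, 0.5 kcal/mol away: within the allowance; for this one step adding the median widens the miss. This step is not among the 33 steps counted.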